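The two reactions are `C/[C:7](=[CH:8]/[C:2](C(F)(F)F)=[O:1])[O:5][C:9](=O)c1ccccc1F>>C[C:7](/[CH:8]=[C:2](/C(F)(F)F)[O:1][C:9](=O)c1ccccc1F)=[O:5]` (the 2-fluorophenyl member) and `COC(OC)[C:9](=O)[O:5]/[C:7](C)=[CH:8]\[C:2](C(F)(F)F)=[O:1]>>COC(OC)[C:9](=O)[O:1]/[C:2](C(F)(F)F)=[CH:8]\[C:7](C)=[O:5]` (the dimethoxymethyl member). Taken from left to right as drawn, each of the two reactions is a 1,5-shift of an acyl group between the two oxygens of an enol ester of a 1,3-dicarbonyl compound.

Both members share the chain O1, C2, C8, C7, O5, with a trifluoromethyl group on C2 and a methyl group on C7, and in both C9 is the carbonyl carbon of the acyl group. The left-hand side of each reaction is an ester in which O5 joins C9 to the enol carbon C7, with C7 double-bonded to C8, while C2 is a ketone carbon. The right-hand side is an ester in which O1 joins C9 to the enol carbon C2, with C2 double-bonded to C8, while C7 is a ketone carbon. O1-C9 forms and O5-C9 breaks. C2-C8 and C7-O5 each rise to a double bond, and O1-C2 and C8-C7 each drop to a single bond. The one group that is changed is the substituent on C9. In the 2-fluorophenyl member, a ring carbon is bonded to C9 and the fluorine stands on the ring carbon next to it. In the dimethoxymethyl member, C9 is bonded to a carbon bearing two methoxy groups and one hydrogen. C9 is an atom whose bonds change, and the group is directly bonded to it on each side. The attached carbon of the group lies two bonds from O5 on the left-hand side and two bonds from O1 on the right-hand side.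

Right-hand side less left-hand side, taken between the reactant and the product, each at its lowest located minimum: that is either member's reaction energy; a difference of 1.0 kcal/mol or less is too close to call; above that, the lower reaction energy is the more negative or less positive one; the four numbers rest on the structures optimised at B3LYP-D3(BJ)/def2-SVP; only the level changes; the reaction energies stay electronic and in the gas phase. At B3LYP-D3(BJ)/def2-SVP the 2-fluorophenyl member shows a reaction energy of 0.6 kcal/mol, the dimethoxymethyl member one of -0.3 kcal/mol: too close to call, the difference being 0.9 kcal/mol. At ωB97M-V/def2-TZVP the reaction energy of the 2-fluorophenyl member is 0.3 kcal/mol and that of the dimethoxymethyl member -0.8 kcal/mol; the dimethoxymethyl member's reaction energy is the lower of the two, by 1.1 kcal/mol. The difference, the dimethoxymethyl member's reaction energy less the 2-fluorophenyl member's, is itself a reaction energy: that of a formal exchange, the dimethoxymethyl member's reaction run forwards and the 2-fluorophenyl member's run backwards. The shifts from B3LYP-D3(BJ)/def2-SVP to ωB97M-V/def2-TZVP are -0.3 kcal/mol (the 2-fluorophenyl member) and -0.5 kcal/mol (the dimethoxymethyl member); that takes the difference from -0.9 kcal/mol to -1.1 kcal/mol: a change of 0.2 kcal/mol. For 310 counted pairs from 234 reactions of the class, 0.3 kcal/mol is the median size of a difference's change, 0.3 kcal/mol that of a reaction energy's shift; in eight pairs out of ten the change is 0.8 kcal/mol or less; of 83 pairs with a lower member at B3LYP-D3(BJ)/def2-SVP, that member is still the lower at ωB97M-V/def2-TZVP in 56, the other one in none, and the call is too close in 27; the pairs counted for the class include this pair. If a further pair from the class is to be judged, estimate the difference at ωB97M-V/def2-TZVP by the one at B3LYP-D3(BJ)/def2-SVP; eight times out of ten the two lie within 0.8 kcal/mol; the lower member stays the lower in 56 of 83 pairs that can be ranked; single reaction energies are shifted no more than differences in this class: 0.3 kcal/mol against 0.3 kcal/mol in the median; what is measured is the change of level, not the error of either level. This pair: a change of 0.2 kcal/mol in the difference, within the 0.8 kcal/mol that covers eight pairs in ten; the call is too close at B3LYP-D3(BJ)/def2-SVP; at ωB97M-V/def2-TZVP the lower reaction energy belongs to the dimethoxymethyl member.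

How often such an estimate holds was counted on some computed cases of the class; for further cases it may hold less often.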